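Exam question: trace the step `COC[N:8]=[N+:4]=[N-:5].COC(=O)[C:9]#[N:1]>>COC[n:8]1[n:4][n:5][n:1][c:9]1C(=O)OC` along its path from the reactant end to the product end, and state where the transition state lies and how high it stands.

At the reactant end stand two molecules. The azide `COC[N:8]=[N+:4]=[N-:5]` is a chain of three nitrogen atoms, N8, N4 and N5, with a double bond between N8 and N4 and a second double bond between N4 and N5. N4 carries the formal positive charge and N5 the formal negative charge. N8 bears the methoxymethyl group, joined through its methylene carbon. The partner `COC(=O)[C:9]#[N:1]` holds a cyano group: C9 and N1 are joined by a triple bond, and C9 also bears the methyl ester group, joined through its carbonyl carbon. N8 and N5 are the two ends of the azide chain; C9 and N1 are the two atoms of the cyano group.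

As drawn, from left to right, this step is a 1,3-dipolar cycloaddition of an organic azide to a cyano group.

The drawn product `COC[n:8]1[n:4][n:5][n:1][c:9]1C(=O)OC` holds a five-membered ring of four nitrogen atoms and one carbon atom. Two bonds form to make it, N8-C9 and N5-N1. Read round the ring, the atoms run N8, N4, N5, N1, C9, and C9 closes back onto N8. In the ring, N8 keeps the methoxymethyl group and C9 keeps the ester group. N4 and N5 stay joined, as do C9 and N1. The ring as drawn carries no formal charge.

The structures leave two matters open, the height of the barrier and the place of the transition state on the path. For the energies, unless something else is named, barriers are counted from the complex of the two partners and given in electronic energy, in the gas phase, at B3LYP-D3(BJ)/def2-SVP. For the bonds, by bond order is meant the Wiberg bond order in the IAO basis, by charge the IAO charge.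

Where does the transition state lie? The transition state lies at 44% of the stretch of the path in which the bonds change. On the computed path, N8-C9 and N5-N1 are the bonds to look at there: once 44% of the stretch of the path in which the bonds change lies behind, the electronic energy at B3LYP-D3(BJ)/def2-SVP in the gas phase has come to 22.6 kcal/mol above the complex of the two partners; N8-C9 measures 1.90 Å (bond order 0.43), N5-N1 measures 2.19 Å (0.31). How far have the forming bonds come at that point? At the transition state the two forming bonds stand, on average, at 29% of their change in bond order; under 40% counts as early and over 60% as late, so it is early; the per cent of the stretch measures something else, the place on the way. How high is the barrier? The calculation finds a barrier that comes to 22.6 kcal/mol above the complex of the two partners, in electronic energy at B3LYP-D3(BJ)/def2-SVP in the gas phase. Beside it stands a barrier that comes to 25.8 kcal/mol above the complex of the two partners, in electronic energy at ωB97M-V/def2-TZVP//B3LYP-D3(BJ)/def2-SVP in the gas phase. Along the path the bonds change in one stage.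

In the calculation, N8-C9 and N5-N1 are again the bonds to look at: once 97% of the stretch of the path in which the bonds change lies behind, the electronic energy at B3LYP-D3(BJ)/def2-SVP in the gas phase has come to 19.9 kcal/mol below the complex of the two partners; N8-C9 measures 1.40 Å (bond order 1.17), N5-N1 measures 1.45 Å (1.19). The point at 97% of that stretch is not the path's end: its energy stands 8.6 kcal/mol above the minimum at the product end of the path. The calculation gives the step a -28.5 kcal/mol reaction energy between the minima at the two ends of the path, in electronic energy at B3LYP-D3(BJ)/def2-SVP in the gas phase.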